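The forecaster had before it only the drawn structures, the list of bonds that change, and the method and medium to be used; no energy, length or bond order was available to it. The reactant is `CC(C(=O)O)N(C)N`, written with labels as `C[N:7]([NH2:2])[CH:3](C)[C:1](=O)O`. In it C3 carries the carboxyl carbon C1 and is bonded to N7, which in turn bears the amino nitrogen N2 with its hydrogen H2. The products are `[H]/[N:2]=[N+:7](/C)[CH-:3]C` and `O=[CH:1]O`. Read off these drawings, C3-C1 breaks, N2-H2 breaks and C1-H2 forms, so that H2 ends on the carbon that departs. The reacting atoms H2, N2, N7, C3 and C1 close a ring of five atoms at the transition state.

From this the forecaster reasoned that a ring of this size would be a poor frame for passing a hydrogen across. It argued that a hydrogen leaving nitrogen as a proton should be ill suited to a carbon bearing two oxygens, and that this mismatch would add to the cost. The forecaster pictured the barrier as the price of breaking a carbon-carbon bond, which it expected to be repaid in part by the new bond from carbon to hydrogen. The forecaster judged the dipolar product to be poorly stabilised by its alkyl groups, and it inferred that the transition state should be late. For the hydrogen, the forecaster thought that the nitrogen would keep some pull on it. The two distances to H2 were therefore expected to be alike, with the forming bond expected to be the slightly longer one.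

The geometry of the saddle point comes first. The optimised structure has C1-H2 measuring 1.36 Å at the transition state, against C1-H2 measuring 1.11 Å at the product end of the path. The blind forecast of 1.40 Å for C1-H2 at the transition state is 0.04 Å longer than the calculated value and counts as a hit. The bond on the other side of the hydrogen appears as N2-H2 measuring 1.38 Å, and it started from N2-H2 measuring 1.03 Å at the reactant end of the path. On this second distance, the blind forecast of 1.25 Å for N2-H2 at the transition state is 0.13 Å shorter than the calculated value and counts as a hit. The carbon-carbon separation is found with C3-C1 measuring 2.12 Å. The mode that carries the system over the saddle point has a single imaginary frequency of 1312i cm-1; within it C1-H2 makes up 50% of the stretching of the three forming and breaking bonds in the imaginary mode, and N2-H2 makes up 49% of the stretching of the three forming and breaking bonds in the imaginary mode.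

How high does this point lie? As a convention, energies are given in electronic energy at M06-2X/def2-TZVP//B3LYP-D3(BJ)/def2-SVP in the gas phase, unless something else is named, and a barrier is counted from the minimum at the reactant end of the path. The calculation gives a barrier of 62.3 kcal/mol in electronic energy above the minimum at the reactant end of the path at M06-2X/def2-TZVP//B3LYP-D3(BJ)/def2-SVP in the gas phase. Set against that number, the blind forecast of 46.0 kcal/mol for the barrier in electronic energy above the minimum at the reactant end of the path at M06-2X/def2-TZVP//B3LYP-D3(BJ)/def2-SVP in the gas phase lies 16.3 kcal/mol under the calculated value.

There remains the place of the saddle point between the two ends of the path. Here by bond order is meant the Wiberg bond order in the IAO basis, by charge the IAO charge, at B3LYP-D3(BJ)/def2-SVP. By this count C1-H2 has made 57% of its change in bond order at the transition state, C3-C1 has made 60% of its change in bond order and N2-H2 has made 55% of its change in bond order. The three forming and breaking bonds have made 57% of their change in bond order on average. The blind forecast that the transition state would be late does not hold: this is a central transition state.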